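Student: In this reaction as drawn, `C1=[N:8][CH2:2][CH2:9]O1>>C(O[CH3:9])=[N+:8]=[CH-:2]`, is it the ring nitrogen whose charge changes most toward positive on the way to the transition state?

Tutor: The starting molecule is a five-membered ring holding one oxygen, one nitrogen and a carbon-nitrogen double bond; the product is an open chain with a methoxy group and formal charges on nitrogen and on the terminal carbon. By the drawing, C9-H2 forms, while C2-H2 and C9-C2 break.

The IAO charges on the named atoms, at B3LYP-D3(BJ)/def2-SVP, in e, each at the reactant end of the path, at the transition state and at the product end: N8 -0.34, -0.18, -0.09; C2 -0.16, -0.22, -0.23; H2 0.14, 0.14, 0.13; C9 -0.07, -0.16, -0.18.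

N8 is the ring nitrogen, doubly bonded to the carbon that also bears the ring oxygen and singly bonded to C2, and the largest shift toward positive charge among the named atoms on the way to the transition state is N8's: 0.16 e. By the transition state the larger part of the shift in charge on the named atoms has taken place.

Bond by bond, the Wiberg order (IAO basis, at B3LYP-D3(BJ)/def2-SVP) at the reactant end of the path, the transition state, the product end: C9-H2 0.00, 0.37, 0.95; C2-H2 0.94, 0.58, 0.00; C9-C2 0.99, 0.30, 0.00; C2-N8 1.01, 1.56, 1.92.

The synchronicity at the transition state is 0.79: it is counted only over the bonds that form or break (C9-H2, C2-H2 and C9-C2), not over those that only change their order, and 1 would mean that all of them have gone through the same share of their change in bond order.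

C9 is the methylene carbon attached to the ring oxygen, and H2 is the hydrogen that begins on C2, the neighbouring ring carbon. In the mode that belongs to the single imaginary frequency of 1053i cm-1 at the transition state, C9-H2 has the largest share of the stretching of the three forming and breaking bonds: 68%. N8 is no end of C9-H2; in the drawing it sits on C2, the carbon that H2 leaves, one atom away from C9.

For the opening of the ring with the passage of H2 to the methylene carbon, the calculation gives a barrier in electronic energy above the minimum at the reactant end of the path at ωB97M-V/def2-TZVP//B3LYP-D3(BJ)/def2-SVP in the gas phase that comes to 85.8 kcal/mol.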